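What does it take to bring these two molecules to the point where a new ring starts to close, and which of them bears the cost?

The step as drawn is `FC(F)(F)[C:5]#[N+:4][S-:3].CCS(=O)(=O)[C:6]#[N:7]>>CCS(=O)(=O)[c:6]1[s:3][n:4][c:5](C(F)(F)F)[n:7]1`. The step drawn here, read from left to right, is a 1,3-dipolar cycloaddition of a nitrile sulfide to a nitrile. Partner A is `FC(F)(F)[C:5]#[N+:4][S-:3]`, which bears S3, N4 and C5, and partner B is `CCS(=O)(=O)[C:6]#[N:7]`, which bears C6 and N7.

Start with the structures. In partner A, the chain runs S3, N4, C5: S3 carries a formal negative charge, N4 a formal positive charge, and C5 bears the trifluoromethyl group. In partner B, C6 bears the ethylsulfonyl group and N7 is the open end of the cyano group. The product is a ring of five atoms. So which bonds have to form? Two of them: C5-N7 and S3-C6. C5-N4 and N7-C6 are each drawn as triple bonds on the left, and both stand in the ring on the right.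

Now you can ask about the transition state. How far apart are the reacting atoms there? The optimised structure has C5-N7 at 2.29 Å and S3-C6 at 2.57 Å at the transition state. The path ends with C5-N7 at 1.37 Å at the product end of the path and S3-C6 at 1.74 Å.

How much bonding has developed at that point? The charges are IAO charges and the bond orders are of Wiberg's kind, in the IAO basis, at B3LYP-D3(BJ)/def2-SVP. The new bonds show C5-N7 with a bond order of 0.18 at the transition state and S3-C6 with a bond order of 0.24. For the two triple bonds of the drawing, the same structure has C5-N4 with a bond order of 2.28 and N7-C6 with a bond order of 2.65. Is there an intermediate on the way? The path runs in two stages through a single transition state, with no minimum between them. And where does the saddle point lie? The two forming bonds have made 16% of their change in bond order on average at the transition state, and the saddle point is early.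

Which partner gives electrons? Partner A has given up 0.15 e of charge at the transition state, and partner B has taken up 0.15 e of charge at the transition state.

What does it cost to bend each partner into shape? For the energies, the level is ωB97M-V/def2-TZVP//B3LYP-D3(BJ)/def2-SVP in the gas phase and the energies are given in electronic energy, unless something else is named; a barrier is counted from the complex of the two partners. The electronic distortion energy of partner B at B3LYP-D3(BJ)/def2-SVP in the gas phase, 3.8 kcal/mol, is smaller than that of partner A, 9.8 kcal/mol. Against that cost stands an electronic interaction energy of -17.2 kcal/mol between the two distorted partners at the transition state at B3LYP-D3(BJ)/def2-SVP in the gas phase.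

So how high is the climb? The calculation gives a 5.2 kcal/mol barrier in electronic energy above the complex of the two partners at ωB97M-V/def2-TZVP//B3LYP-D3(BJ)/def2-SVP in the gas phase. And where does the step end? The path arrives at a -67.9 kcal/mol reaction energy in electronic energy between the minima at the two ends of the path at ωB97M-V/def2-TZVP//B3LYP-D3(BJ)/def2-SVP in the gas phase.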